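Notes on a benzoyl group that changes ring carbons. Start from what is drawn: `C[C@@:8]1([C:9](=O)c2ccccc2)[CH:3]=[CH:2][CH:5]=[CH:7]1>>C[C:8]1=[CH:7][CH:5]=[CH:2][C@H:3]1[C:9](=O)c1ccccc1`. On the left, C8 is a ring carbon with no hydrogen. It carries a methyl group and a benzoyl group, whose carbonyl carbon is C9, and its two ring neighbours are C3 and C7. C9 holds the carbonyl oxygen and the phenyl ring, and neither of those changes anywhere in the drawing. C3 and C7 are the same kind of atom as drawn: each bears one hydrogen and a double bond to a further ring carbon. C3 is double-bonded to C2, C7 is double-bonded to C5, and C2 and C5 are joined by a single bond, so the five-membered carbon ring holds a diene running C3, C2, C5, C7, and C8 closes the ring.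

Now the right-hand side. The methyl group is still on C8 and the ring still has five carbons, but the benzoyl group stands on C3, which has kept its hydrogen. So C9-C8 breaks and C9-C3 forms, and the group ends up on the ring neighbour of its old carbon. Next, count bonds at each ring carbon. C8 gives up its single bond to C9 and C3 takes one on, so C8-C7 rises to a double bond and C3-C2 drops to a single bond. The middle of the ring answers: C2-C5 rises to a double bond and C5-C7 drops to a single bond. The diene is still there on the right, now running C8, C7, C5, C2, and C3 is the ring carbon with four single bonds. All of this is one step, so the question is how high its saddle point lies.

Each number in a solvent rests on single points at the gas-phase geometries, in electronic energy at B3LYP-D3(BJ)/def2-SVP, and is set against the gas phase; the barrier is counted from the minimum at the reactant end of the path; up to 0.5 kcal/mol counts as about the same. For this shift of the benzoyl group from C8 to C3, the calculation finds a barrier of 20.6 kcal/mol in the gas phase. For acetonitrile, the conductor-like model lowers the barrier by 0.3 kcal/mol; SMD lowers it by 0.6 kcal/mol: the first counts as about the same as in the gas phase. For toluene, the conductor-like model lowers the barrier by 0.1 kcal/mol; SMD lowers it by 0.3 kcal/mol: both count as about the same as in the gas phase. Acetonitrile and toluene leave the barrier about where the other does, 0.2 kcal/mol apart, both in the conductor-like model. Charges are IAO charges. The labelled atoms are the ring carbons C8, C3, C2, C5 and C7 and the carbonyl carbon C9 of the benzoyl group; at them C9-C3 forms, C9-C8 breaks, C8-C7 and C2-C5 rise to double bonds, and C3-C2 and C5-C7 drop to single bonds. Signs aside, the labelled atoms bear about as much charge at the transition state as at the reactant end of the path. Of every 100 steps computed alike whose labelled atoms bear about as much charge, signs aside, at the transition state, acetonitrile in the conductor-like model lowers the barrier in 46, leaves it about the same in 36 and raises it in 18: this step is one of the 36 with about the same barrier; in SMD acetonitrile lowers this step's barrier.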